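Here is the step as drawn, and you start with the groups that sit at its reacting atoms: `COC(=O)C[C:7]#[N+:2][S-:5].CCS[CH:3]=[CH2:1]>>CCS[C@@H:3]1[C:7](CC(=O)OC)=[N:2][S:5][CH2:1]1`. The step drawn here, read from left to right, is a 1,3-dipolar cycloaddition of a nitrile sulfide to an alkene. What stands on the left? One molecule is a chain: a methyl ester group, then a methylene carbon, then C7, which is triply bonded to N2, and N2 in turn carries S5. The drawing puts a formal plus charge on N2 and a formal minus charge on S5. The other molecule is ethyl vinyl sulfide: C3 bears the sulfur of the ethylthio group and one hydrogen, and C1 is the bare methylene end of the carbon-carbon double bond. What stands on the right? One neutral molecule with a five-membered ring. The ring atoms are C3, C7, N2, S5 and C1, in that sequence. Which bonds are new? C7-C3 forms and S5-C1 forms, each joining an end of the one molecule to an end of the other. Which bonds are gone? You find none lost outright: C3-C1 drops to a single bond, and C7-N2, triple on the left, is double on the right. C3 is now a stereocentre, drawn as one configuration. Each reaction energy is taken between the separate, relaxed molecules of the two sides; all energies are electronic energies in the gas phase; the geometries come from B3LYP-D3(BJ)/def2-SVP and stay the same at both levels. This step's reaction energy is -48.5 kcal/mol at M06-2X/def2-TZVP and -54.7 kcal/mol at ωB97M-V/def2-TZVP: the reaction energy shifts by -6.2 kcal/mol. For this class (792 counted steps), the same change of level shifts the reaction energy by -6.0 kcal/mol in the median, by -6.6 kcal/mol to -5.3 kcal/mol in eight of ten; this step, one of those counted, lies inside that span. Given a further step of the class, its reaction energy at M06-2X/def2-TZVP less 6.0 kcal/mol stands for the one at ωB97M-V/def2-TZVP, give or take 0.7 kcal/mol (how far that span reaches from its median); that margin is on the change of level alone. Applied to this step, the rule turns -48.5 kcal/mol into -54.5 kcal/mol (less 6.0 kcal/mol); at ωB97M-V/def2-TZVP the calculation gives -54.7 kcal/mol; the difference, 0.2 kcal/mol, is inside the margin.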